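Start with what is drawn. In the reactant `C=C(N)[N:9]([OH:4])[NH:6]N` the nitrogen N9 carries three things: a hydroxyl group made of O4 and H4, a carbon of a vinyl unit that also bears an amino group, and the nitrogen N6. N6 in turn holds the hydrogen H6 and a terminal amino group. H4 and H6 sit at the two ends of the chain O4, N9, N6.

Which bonds must change? The products are `[H][H]` and `C=C(N)[N:9]([O-:4])[N:6]=[NH2+]`. O4-H4 breaks, N6-H6 breaks, and H4-H6 forms. The drawing leaves O4 with a negative formal charge, and it puts a double bond with a positive formal charge between N6 and the terminal nitrogen. At the transition state the reacting atoms H4, O4, N9, N6 and H6 form a ring of five atoms.

What would one foresee from these structures alone? The forecaster pictured H4 as a proton and H6 as a hydride that could leave only with a push from the lone pair of the terminal amino group. The forecaster reasoned that a hydrogen on nitrogen gives up its electron pair reluctantly and that charge separation would grow during the step, so the barrier should be costly. It reasoned that a charge-separated product would lie above the reactant, so the transition state should be late. The forecaster thought the proton the more mobile partner, so O4-H4 was expected to change before N6-H6. All of this was expected to happen in one stage through one transition state.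

Before any value can be read, two conventions are needed. On energies, what follows is electronic energy at B3LYP-D3(BJ)/def2-SVP in the gas phase wherever nothing else is named, with each barrier counted from the minimum at the reactant end of the path. On the bonds, by bond order is meant the Wiberg bond order in the IAO basis.

Where do the two hydrogens stand near the reactant end of the path? In the calculation, 5% into the stretch of the path in which the bonds change, the electronic energy at B3LYP-D3(BJ)/def2-SVP in the gas phase stands at 22.2 kcal/mol above the minimum at the reactant end of the path; H4-H6 is 1.51 Å long (bond order 0.06), N6-H6 is 1.22 Å long (0.80), O4-H4 is 1.01 Å long (0.80).

How high is the top? The path's own summit amounts to a barrier of 46.8 kcal/mol in electronic energy above the minimum at the reactant end of the path at B3LYP-D3(BJ)/def2-SVP in the gas phase. A single-point energy on the same geometry yields a barrier of 55.8 kcal/mol in electronic energy above the minimum at the reactant end of the path at ωB97M-V/def2-TZVP//B3LYP-D3(BJ)/def2-SVP in the gas phase. On the height, the blind forecast of 48.0 kcal/mol for the barrier in electronic energy above the minimum at the reactant end of the path at B3LYP-D3(BJ)/def2-SVP in the gas phase was 1.2 kcal/mol too high, which counts as a hit.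

Where along the bond changes does that summit lie? According to the computed path, the transition state comes at 36% of the stretch of the path in which the bonds change. The blind forecast that the transition state would be late does not hold: judged by how far the bond changes have come, the transition state is central.

Do the two bonds to hydrogen let go in a sequence? For N6-H6 and O4-H4 the computed marks are these: N6-H6 is half changed at 34% of the stretch of the path in which the bonds change, and O4-H4 is half changed at 38% of that stretch. As to the sequence, the blind forecast that O4-H4 would change before N6-H6 along the path stays open: the calculation does not settle it.

Is there any pause on the way? Regarding the number of stages, the forecast that the path would run in one stage holds: the path has a single stage.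

What remains to look at is the product end, where the hydrogen molecule and its distances to N6 and O4 are the things to check. There, 97% into the stretch of the path in which the bonds change, the electronic energy at B3LYP-D3(BJ)/def2-SVP in the gas phase stands at 19.3 kcal/mol above the minimum at the reactant end of the path; H4-H6 is 0.77 Å long (bond order 0.92), N6-H6 is 2.11 Å long (0.04), O4-H4 is 1.85 Å long (0.07).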